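The bonds to be made and broken are read from the labelled reaction `CC[C:9]#[N+:6][CH2-:4].NC(=O)[CH:8]=[CH2:2]>>CC[C:9]1=[N:6][CH2:4][C@H:8](C(N)=O)[CH2:2]1`. As drawn, from left to right, this step is a 1,3-dipolar cycloaddition of a nitrile ylide to an alkene. Two bonds have to be made, C9-C2 and C4-C8, and no bond has to break outright; the alkene bond C2-C8 drops to a single bond. The reacting core of the nitrile ylide is a chain of three atoms: C9, N6 and C4. C9 is the nitrile carbon; it bears an ethyl group and is triply bonded to N6. N6 carries the formal positive charge and is joined on its other side to C4, a methylene carbon with the formal negative charge. The alkene partner is acrylamide. Its C2 end is an unsubstituted methylene carbon with two hydrogens, and its C8 end bears one hydrogen and the primary carboxamide group, attached through the carbonyl carbon. The nitrogen and oxygen of the amide take no part in the bond changes, and the ethyl group remains on C9. The ends of the two molecules pair up by label: C9 bonds to the methylene end C2, and C4 bonds to the substituted end C8. The new ring is five-membered and holds C9, N6, C4, C8 and C2. In it, C9 bears the ethyl group and a carbon-nitrogen double bond to N6, and neither N6 nor C4 carries a formal charge. C8 is a stereocentre, drawn with one configuration, and bears the carboxamide group. The geometries come from B3LYP-D3(BJ)/def2-SVP; the barriers, electronic energies in the gas phase, count from the complex of the two partners. Counted from the separated molecules this step's barrier at M06-2X/def2-TZVP is negative, -1.4 kcal/mol: the two first bind to a complex 4.5 kcal/mol below them, and the saddle point still lies below where they started; so the barriers here count from that complex. This step's barrier is 3.1 kcal/mol at M06-2X/def2-TZVP and 3.0 kcal/mol at ωB97M-V/def2-TZVP: it moves by -0.1 kcal/mol. That move has a median of 0.0 kcal/mol in its class (193 steps computed alike) and runs from -0.3 kcal/mol to +0.5 kcal/mol in eight of ten: this step lies inside that span. Between M06-2X/def2-TZVP and ωB97M-V/def2-TZVP the class's median move is small, 0.0 kcal/mol: on a next step of this class computed alike it is the allowance that counts: 0.5 kcal/mol around the barrier at M06-2X/def2-TZVP with the median added, as in eight of ten or more of these steps. For this step too the sum came within the allowance: 3.1 kcal/mol, 0.1 kcal/mol from its barrier at ωB97M-V/def2-TZVP; with nothing added the two barriers lie 0.1 kcal/mol apart; this step is itself among the 193 steps counted.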